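`F/[CH:4]=[CH:1]\[CH2:6][O:8][CH:2]=[CH2:5]`

The ring of atoms in which the bonds change: at the saddle point the reacting atoms form a ring of six, running C4, C1, C6, O8, C2, C5 and back to C4, and its shape is a chair. The reaction as drawn is `F/[CH:4]=[CH:1]\[CH2:6][O:8][CH:2]=[CH2:5]>>F[C@@H:4]([CH2:5][CH:2]=[O:8])[CH:1]=[CH2:6]`.

Start with the reactant, `[CH2:5]=[CH:2][O:8][CH2:6]/[CH:1]=[CH:4]\F`, and read along the chain. C5 and C2 are a terminal vinyl group on O8. O8 is also bonded to C6, a methylene carbon, and C6 is bonded to C1. C1 and C4 share the other carbon-carbon double bond, and C4 bears the fluorine, cis to C6 as drawn. So this is an allyl vinyl ether, and C5 and C4, the two ends of the chain of six, have no bond between them.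

Now go round the ring and pair up the changes. C5-C4 forms and closes the new carbon-carbon link. O8-C6 breaks and opens the chain at the ether oxygen. The remaining four bonds change order: C5-C2 drops to a single bond, C1-C4 drops to a single bond, C2-O8 rises to a double bond and C6-C1 rises to a double bond. All six changes belong to the same step.

Read the product, `[CH2:6]=[CH:1][C@@H:4](F)[CH2:5][CH:2]=[O:8]`, against that list. C6 and C1 are a terminal vinyl group on C4. C4 carries the fluorine and is now bonded to C5, a methylene carbon. C5 is bonded to C2, and C2 with O8 is an aldehyde group. So this is a Claisen rearrangement: O8 parts from C6 and stays on C2 as the aldehyde oxygen, and C4 is a stereocentre as drawn.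

Each number in a solvent rests on single points at the gas-phase geometries, in electronic energy at B3LYP-D3(BJ)/def2-SVP, and is set against the gas phase; the barrier is counted from the minimum at the reactant end of the path; up to 0.5 kcal/mol counts as about the same. For this step the calculation finds a barrier of 27.2 kcal/mol in the gas phase. The conductor-like model lowers the barrier by 0.7 kcal/mol in acetonitrile and lowers it by 0.3 kcal/mol in toluene: the second counts as about the same as in the gas phase. SMD lowers the barrier by 0.8 kcal/mol in acetonitrile and lowers it by 0.8 kcal/mol in toluene. The conductor-like model and SMD lie within 0.5 kcal/mol of each other in the barrier, for each solvent. By charge is meant the IAO charge. The labelled atoms are the carbons C1, C2, C4, C5 and C6 and the oxygen O8 as drawn, and at them C5-C4 forms, O8-C6 breaks, C5-C2 drops to a single bond, C1-C4 drops to a single bond, C2-O8 rises to a double bond and C6-C1 rises to a double bond. At the transition state the labelled atoms bear 0.24 e more charge, signs aside, than at the reactant end of the path. Take 100 steps computed alike whose labelled atoms bear over 0.10 e more charge, signs aside, at the transition state: acetonitrile in the conductor-like model lowers the barrier in 64 of them, leaves it about the same in 20 and raises it in 16; this step is among the 64 with the lower barrier; in SMD acetonitrile lowers this step's barrier.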